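What happens when this five-membered ring gives up its sulfur, and how high is the barrier?

Let us start with the ring, `O=[S:8]1(=O)[CH2:3][C:7](c2ccccc2F)=[C:6](C(F)(F)F)[CH2:4]1`, and go round it atom by atom. S8 carries two doubly bonded oxygens and stands between two methylene carbons, C3 and C4. Next to C3 stands C7, which bears a phenyl ring with a fluorine ortho to the point of attachment. Next to C4 stands C6, which bears the trifluoromethyl group. C7 and C6 share the one carbon-carbon double bond of the five-membered ring. Both substituents therefore stand on the alkene carbons, and each methylene carbon carries only hydrogens besides its bonds within the ring. The ring has no symmetry: C3 and C4 look alike by themselves, but their neighbours carry different groups.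

Now write out the whole step: `O=[S:8]1(=O)[CH2:3][C:7](c2ccccc2F)=[C:6](C(F)(F)F)[CH2:4]1>>O=[S:8]=O.Fc1ccccc1[C:7](=[CH2:3])[C:6](C(F)(F)F)=[CH2:4]`. Read the two sides against each other. On the right, sulfur dioxide stands alone, so S8 has parted from both of its ring neighbours while keeping its two oxygens: C3-S8 breaks and C4-S8 breaks. What remains of the ring is an open chain of four carbons, running C3, C7, C6, C4. C3-C7 rises to a double bond, and C6-C4 rises to a double bond as well. C7-C6 drops to a single bond, and this bond now joins the two new double bonds of a diene with a methylene end at each terminus. The phenyl ring and the trifluoromethyl group have no bond on the list of changes, and they stay on C7 and C6 in the diene. All of these changes belong to the same step, so one saddle point stands between the ring and the two products. How high is it?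

No structure was relaxed in a solvent: each number there rests on single points at the gas-phase geometries and is set against the gas phase; energies are electronic, at B3LYP-D3(BJ)/def2-SVP, the barrier counted from the minimum at the reactant end of the path; 0.5 kcal/mol or less counts as about the same. For the loss of sulfur dioxide from the ring, the calculation finds a barrier of 21.1 kcal/mol in the gas phase. Acetonitrile raises the barrier by 1.3 kcal/mol in the conductor-like model and raises it by 1.7 kcal/mol in SMD. Toluene raises the barrier by 0.8 kcal/mol in the conductor-like model and raises it by 1.3 kcal/mol in SMD. In the conductor-like model the barrier comes out about the same in acetonitrile and in toluene: 0.5 kcal/mol apart. By charge is meant the IAO charge. The labelled atoms are the ring atoms as drawn, S8, C3, C7, C6 and C4: at them C3-S8 and C4-S8 break, C3-C7 and C6-C4 rise to double bonds, and C7-C6 drops to a single bond. The labelled atoms bear 0.68 e less charge, whatever its sign, at the transition state than at the reactant end of the path. Take 100 steps computed alike whose labelled atoms bear over 0.10 e less charge, signs aside, at the transition state: acetonitrile in the conductor-like model lowers the barrier in 31 of them, leaves it about the same in 35 and raises it in 34; this step is among the 34 with the higher barrier; in SMD acetonitrile raises this step's barrier. This step's gas-phase barrier is better taken from ωB97M-V/def2-TZVP, which on the same geometries gives 34.8 kcal/mol.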